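Read `CCO[CH2:7][C:2][Cl:5]>>CCO/[CH:7]=[CH:2]/[Cl:5]`: the bond H7-C2 forms and the bond H7-C7 breaks. As drawn, C2 has two neighbours, C7 and Cl5. C7 carries the ethoxy group and H7. H7 leaves C7 and arrives at C2, and C7-C2 rises to a double bond. The step drawn here, read from left to right, is a 1,2-shift of hydrogen in a singlet carbene.

One saddle point stands between these two ends, and a careful reader asks what has to be known before anyone quotes a barrier for it. A barrier is a difference. So which kind of energy goes into that difference, and from which point is it counted? Energies are given in electronic energy at ωB97M-V/def2-TZVP//B3LYP-D3(BJ)/def2-SVP in the gas phase, unless something else is named, and a barrier is counted from the reactant at its lowest located minimum. On that footing the shift has a barrier of 5.9 kcal/mol in electronic energy above the reactant at its lowest located minimum at ωB97M-V/def2-TZVP//B3LYP-D3(BJ)/def2-SVP in the gas phase.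

Does that number survive once the vibrations of the molecule enter the count? Next in line comes a barrier of 4.7 kcal/mol in electronic energy with zero-point energy above the reactant at its lowest located minimum at ωB97M-V/def2-TZVP//B3LYP-D3(BJ)/def2-SVP in the gas phase. Heat is the next thing to ask about. The enthalpy of activation is the enthalpy of the saddle point minus the enthalpy of the reactant. For this shift the calculation reports a barrier of 4.4 kcal/mol in enthalpy above the reactant at its lowest located minimum at ωB97M-V/def2-TZVP//B3LYP-D3(BJ)/def2-SVP in the gas phase.

What does free energy make of the same saddle point? The harmonic treatment brings a barrier of 5.5 kcal/mol in free energy (harmonic, 1 atm) above the reactant at its lowest located minimum at ωB97M-V/def2-TZVP//B3LYP-D3(BJ)/def2-SVP in the gas phase. How much hangs on the low modes, a separate worry? The treatment after Grimme brings a barrier of 5.2 kcal/mol in free energy (low modes after Grimme, 1 atm) above the reactant at its lowest located minimum at ωB97M-V/def2-TZVP//B3LYP-D3(BJ)/def2-SVP in the gas phase. And does the standard state touch the count? A change of standard state brings a barrier of 5.5 kcal/mol in free energy (harmonic, 1 M) above the reactant at its lowest located minimum at ωB97M-V/def2-TZVP//B3LYP-D3(BJ)/def2-SVP in the gas phase, and beside it stands a barrier of 5.2 kcal/mol in free energy (low modes after Grimme, 1 M) above the reactant at its lowest located minimum at ωB97M-V/def2-TZVP//B3LYP-D3(BJ)/def2-SVP in the gas phase.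

The zero still needs checking, since every difference hangs on its starting point. The minimum at the reactant end of the path is a starting point of its own. From that zero the same saddle point gives a barrier of 4.2 kcal/mol in electronic energy above the minimum at the reactant end of the path at ωB97M-V/def2-TZVP//B3LYP-D3(BJ)/def2-SVP in the gas phase.

Where does the step lead once the saddle point is passed? The step has a reaction energy in electronic energy between the minima at the two ends of the path at ωB97M-V/def2-TZVP//B3LYP-D3(BJ)/def2-SVP in the gas phase that comes to -60.4 kcal/mol. The step shows a reaction energy in electronic energy between the minima at the two ends of the path at B3LYP-D3(BJ)/def2-SVP in the gas phase that comes to -64.8 kcal/mol.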